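Look at the drawn reaction, `c1ccc([N+:6](=[CH2:2])[O-:4])cc1.COC[C:3]#[C:5]C>>COC[C:3]1=[C:5](C)[CH2:2][N:6](c2ccccc2)[O:4]1`: C2 is a methylene end bonded to N6, which carries a phenyl group and O4. Across the triple bond, C3 bears a methoxymethyl group and C5 bears a methyl group.

What kind of step joins these two molecules?

The step drawn here, read from left to right, is a 1,3-dipolar cycloaddition of a nitrone to an alkyne.

Which bonds change? Two bonds form, C2-C5 and O4-C3. C2-N6 drops to a single bond, and C3-C5 drops from a triple to a double bond. The product holds a five-membered ring.

How high should the climb be? The forecaster reasoned that neither the methyl group nor the methoxymethyl group would narrow the frontier orbital gap, so the electronic activation should be weak. The forecaster judged that bending the linear alkyne toward the ring geometry would cost energy as well.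

How much energy should the whole step release? The forecaster reasoned that turning the alkyne pi bond and the carbon-nitrogen pi bond into two sigma bonds would be strongly exothermic. It thought that the lost conjugation of the nitrone with the phenyl group would offset this only in part.

What does the calculation say of the climb? Unless something else is named, an energy here is an electronic energy at ωB97M-V/def2-TZVP on geometries from B3LYP-D3(BJ)/def2-SVP in the gas phase and a barrier is counted from the separated molecules. The saddle point then stands at a barrier that comes to 10.4 kcal/mol in electronic energy above the separated molecules at ωB97M-V/def2-TZVP//B3LYP-D3(BJ)/def2-SVP in the gas phase. The blind forecast of 22.0 kcal/mol for the barrier in electronic energy above the separated molecules at ωB97M-V/def2-TZVP//B3LYP-D3(BJ)/def2-SVP in the gas phase came out 11.6 kcal/mol too high.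

Does that number stay put when the kind of energy changes? Next in line comes a barrier that comes to 11.6 kcal/mol in electronic energy with zero-point energy above the separated molecules at ωB97M-V/def2-TZVP//B3LYP-D3(BJ)/def2-SVP in the gas phase. Enthalpy brings a barrier that comes to 11.1 kcal/mol in enthalpy above the separated molecules at ωB97M-V/def2-TZVP//B3LYP-D3(BJ)/def2-SVP in the gas phase.

The free energy of activation is the gap in free energy between the saddle point and its starting point, the quantity that enters the rate constant. The calculation arrives at a barrier that comes to 24.9 kcal/mol in free energy (harmonic, 1 atm) above the separated molecules at ωB97M-V/def2-TZVP//B3LYP-D3(BJ)/def2-SVP in the gas phase. Treating the low modes after Grimme yields a barrier that comes to 25.6 kcal/mol in free energy (low modes after Grimme, 1 atm) above the separated molecules at ωB97M-V/def2-TZVP//B3LYP-D3(BJ)/def2-SVP in the gas phase. Moving the standard state brings a barrier that comes to 23.0 kcal/mol in free energy (harmonic, 1 M) above the separated molecules at ωB97M-V/def2-TZVP//B3LYP-D3(BJ)/def2-SVP in the gas phase. The same move with the Grimme treatment brings a barrier that comes to 23.7 kcal/mol in free energy (low modes after Grimme, 1 M) above the separated molecules at ωB97M-V/def2-TZVP//B3LYP-D3(BJ)/def2-SVP in the gas phase.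

From where is the climb counted? A second count places the saddle point at a barrier that comes to 16.9 kcal/mol in electronic energy above the complex of the two partners at ωB97M-V/def2-TZVP//B3LYP-D3(BJ)/def2-SVP in the gas phase. In free energy, the same zero yields a barrier that comes to 19.3 kcal/mol in free energy (harmonic, 1 M) above the complex of the two partners at ωB97M-V/def2-TZVP//B3LYP-D3(BJ)/def2-SVP in the gas phase. Counted from the complex of the two partners the barrier in electronic energy at B3LYP-D3(BJ)/def2-SVP in the gas phase is 8.7 kcal/mol higher than counted from the separated molecules. The depth of the complex is no sharp number here: in a double-zeta basis close partners borrow each other's basis functions, and that lowers both the complex and the transition state by a few kcal/mol against the separated molecules.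

Where does the step lead? The path ends with a reaction energy that comes to -46.2 kcal/mol in electronic energy between the minima at the two ends of the path at ωB97M-V/def2-TZVP//B3LYP-D3(BJ)/def2-SVP in the gas phase. The geometry method shows a reaction energy that comes to -45.6 kcal/mol in electronic energy between the minima at the two ends of the path at B3LYP-D3(BJ)/def2-SVP in the gas phase. The two sides show a reaction energy that comes to -52.6 kcal/mol in electronic energy between the separate, relaxed molecules of the two sides at ωB97M-V/def2-TZVP//B3LYP-D3(BJ)/def2-SVP in the gas phase. The blind forecast of -41.0 kcal/mol for the reaction energy in electronic energy between the separate, relaxed molecules of the two sides at ωB97M-V/def2-TZVP//B3LYP-D3(BJ)/def2-SVP in the gas phase came out 11.6 kcal/mol too high.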